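Question: for the step `CC(C)=[C:4]=[O:7].CO[C:6](C)=[C:9]=O>>CO[C@:6]1(C)[C:4](=C(C)C)[O:7][C:9]1=O`, which bonds change, how high is the barrier, and what does the transition state look like?

The forecaster pictured the carbon-carbon double bond between C6 and C9 adding across the carbon-oxygen double bond between C4 and O7. As drawn, from left to right, this step is a [2+2] cycloaddition of two ketenes to a 4-alkylidene beta-lactone (the diketene type). Partner A is `CC(C)=[C:4]=[O:7]`, which bears C4 and O7, and partner B is `CO[C:6](C)=[C:9]=O`, which bears C6 and C9.

Read off the drawn structures, C6 carries a methoxy group and a methyl group and has a double bond to C9, and C9 carries a doubly bonded oxygen. C4 stands between O7 and a carbon with two methyl groups, with a double bond to each. The drawn product holds a four-membered ring. Its atoms are C6, C4, O7 and C9. Two bonds close it: C6-C4 forms and C9-O7 forms. C6-C9 drops to a single bond, and C4-O7 drops to a single bond. C4 keeps a double bond to the carbon with the two methyl groups, and C9 keeps its carbonyl oxygen. C6 ends as a ring carbon that still bears the methoxy group and the methyl group.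

The forecaster reasoned that these two bonds should form out of step with each other. It reasoned that C6 would be the nucleophilic end, mistakenly crediting the methoxy group for a polarity that comes from the ketene oxygen, and that C6 would attack C4 as the electrophilic site of partner A. The forecaster expected C9-O7 to tighten only as the charge built up in that first contact was discharged. From this the forecaster inferred a transition state with C6-C4 advanced and C9-O7 still barely engaged. The forecaster judged that the barrier would come from distorting two cumulenes out of linearity into an orthogonal approach. It thought the methoxy group would ease that demand by raising the energy of the attacking partner. The forecaster concluded from the average of the two bonds that the transition state would be central, with the carbon-carbon bond carrying most of the progress.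

The calculation takes up these questions in turn. Energies are given in electronic energy at B3LYP-D3(BJ)/def2-TZVP//B3LYP-D3(BJ)/def2-SVP in the gas phase, unless something else is named, and a barrier is counted from the separated molecules. Energy comes first. Closing the ring brings a reaction energy in electronic energy between the separate, relaxed molecules of the two sides at B3LYP-D3(BJ)/def2-TZVP//B3LYP-D3(BJ)/def2-SVP in the gas phase that comes to -37.5 kcal/mol. To reach that ring the two molecules have to pass a barrier of 15.6 kcal/mol in electronic energy above the separated molecules at B3LYP-D3(BJ)/def2-TZVP//B3LYP-D3(BJ)/def2-SVP in the gas phase. The blind forecast of 22.0 kcal/mol for the barrier in electronic energy above the separated molecules at B3LYP-D3(BJ)/def2-TZVP//B3LYP-D3(BJ)/def2-SVP in the gas phase lies 6.4 kcal/mol over the calculated value.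

Next come the two distances across the forming ring. The optimised structure has a C6-C4 distance of 2.11 Å at the transition state. The forecast of 1.98 Å for C6-C4 is 0.13 Å shorter than the calculated value and counts as a hit. The carbon-oxygen contact shows a C9-O7 distance of 2.24 Å. The forecast of 2.45 Å for C9-O7 is 0.21 Å longer than the calculated value. For comparison, the finished ring has a C6-C4 distance of 1.53 Å at the product end of the path and a C9-O7 distance of 1.39 Å.

The frontier orbitals of the two molecules offer two possible pairings. The gap from the HOMO of partner A to the LUMO of partner B at B3LYP-D3(BJ)/def2-SVP, 4.5 eV, and the gap from the HOMO of partner B to the LUMO of partner A at B3LYP-D3(BJ)/def2-SVP, 4.6 eV, are about the same.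

The remaining question is the look of the structure at the top of the path. By bond order is meant the Wiberg bond order in the IAO basis, by charge the IAO charge, at B3LYP-D3(BJ)/def2-SVP. The two new bonds appear as C6-C4 with a bond order of 0.31 at the transition state and C9-O7 with a bond order of 0.16. The two double bonds of the ketenes appear as C6-C9 with a bond order of 1.30 and C4-O7 with a bond order of 1.61. Measured against the finished ring, C6-C4 has covered 33% of the way to its product bond order, and C9-O7 has covered 16% of the way to its product bond order. On average the two forming bonds stand at 24% of their change in bond order. Set against each other, the two forming bonds have a synchronicity of 0.64 at the transition state. Charge also passes between the molecules: partner B has given up 0.26 e of charge at the transition state, and partner A has taken up 0.26 e of charge at the transition state. The path has a single stage, and along the path C6-C4 changes before C9-O7. The blind forecast that the transition state would be central does not hold: the transition state is early. This step's reaction energy is better taken from ωB97M-V/def2-TZVP, which on the same geometries gives -45.7 kcal/mol.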